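Question: for the addition `Clc1ccccc1[C:5]#[N+:2][O-:6].C[C:4](F)=[CH2:9]>>C[C@:4]1(F)[O:6][N:2]=[C:5](c2ccccc2Cl)[CH2:9]1`, how high is the barrier, how long are the two new bonds at the saddle point, and where on the path does that saddle point lie?

On seeing the structures, the forecaster pictured a cycloaddition in which both new bonds would be made in one transition state. The drawn structures show what has to happen. C5-C9 forms and O6-C4 forms, and a five-membered ring closes from C5, N2, O6, C4 and C9. C4 carries a methyl group and a fluorine, C9 is a methylene end, and C5 carries the aryl ring with its chlorine next to the point of attachment.

The forecaster reasoned that the methylene carbon would reach for the carbon end of the three-atom unit, while the oxygen would close onto the substituted carbon. It reasoned that a lone pair of the fluorine could steady positive charge growing on that carbon, so that the bond to oxygen would trail the bond between the carbons. The bond to oxygen was therefore expected to be the longer of the two at the saddle point. The chlorine on the aryl ring was thought to matter little for the height. The forecaster thought that the methyl group and the fluorine would slow the addition slightly, and that the fluorine would still keep the orbitals of the two molecules reasonably paired. For the free energy it assumed a moderate electronic climb, and it expected a heavy price for joining two molecules into one. The forecaster argued that the release of energy would be great, so that the saddle point should come early and both new bonds should still be long.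

Now the calculation. To fix the names, partner A is `[O-:6][N+:2]#[C:5]c1ccccc1Cl`, which bears N2, C5 and O6, and partner B is `[CH2:9]=[C:4](C)F`, which bears C4 and C9. The optimised saddle point has the reacting atoms in a ring of five and shows a single imaginary frequency of 417i cm-1. In that motion C5-C9 makes up 64% of the stretching of the two forming bonds in the imaginary mode. The geometry comes next, starting with the bond between the two carbons: the saddle point has C5-C9 at 2.22 Å at the transition state, against C5-C9 at 1.51 Å at the product end of the path. The blind forecast of 2.15 Å for C5-C9 at the transition state came out 0.07 Å too short, which counts as a hit. The carbon-oxygen contact is found with O6-C4 at 2.36 Å, and the finished ring has O6-C4 at 1.41 Å at the product end of the path. On this second distance, the blind forecast of 2.50 Å for O6-C4 at the transition state came out 0.14 Å too long, which counts as a hit.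

How far has the bonding come at that point? A word on definitions is needed: the charges are IAO charges and the bond orders are of Wiberg's kind, in the IAO basis, at B3LYP-D3(BJ)/def2-SVP. By that count C5-C9 stands at 31% of its change in bond order at the transition state, and O6-C4 stands at 19% of its change in bond order. Within partner A the calculation finds a C5-N2 bond order of 2.05, and within partner B a C9-C4 bond order of 1.59. As a summary of the two new bonds, on average the two forming bonds stand at 25% of their change in bond order. Concerning the place of the saddle point on the path, the blind forecast that the transition state would be early holds: the transition state is early.

What remains is the energy, and the convention is this: barriers are counted from the separated molecules; unless something else is named they are given in free energy (low modes after Grimme, 1 M), in the gas phase, at ωB97M-V/def2-TZVP//B3LYP-D3(BJ)/def2-SVP. Splitting the electronic climb into its parts, the 18.9 kcal/mol of electronic energy to distort partner A, the 5.3 kcal/mol of electronic energy to distort partner B and the electronic interaction energy of -13.6 kcal/mol between them add up to the barrier of 10.6 kcal/mol in electronic energy above the separated molecules at B3LYP-D3(BJ)/def2-SVP in the gas phase. The reaction as a whole comes with a reaction energy of -40.2 kcal/mol in free energy (low modes after Grimme, 1 M) between the separate, relaxed molecules of the two sides at ωB97M-V/def2-TZVP//B3LYP-D3(BJ)/def2-SVP in the gas phase. The answer to the opening question on the height is a barrier of 27.3 kcal/mol in free energy (low modes after Grimme, 1 M) above the separated molecules at ωB97M-V/def2-TZVP//B3LYP-D3(BJ)/def2-SVP in the gas phase. Set against that value, the blind forecast of 23.0 kcal/mol for the barrier in free energy (low modes after Grimme, 1 M) above the separated molecules at ωB97M-V/def2-TZVP//B3LYP-D3(BJ)/def2-SVP in the gas phase came out 4.3 kcal/mol too low.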